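You start from what is drawn, the groups on and next to the reacting atoms: `O=c1o[cH:5][cH:9][cH:7][cH:4]1.CCS[CH:8]=[CH2:2]>>CCS[C@H:8]1[C@H:5]2OC(=O)[C@H:4]([CH:7]=[CH:9]2)[CH2:2]1`. The step drawn here, read from left to right, is a Diels-Alder reaction of a 2-pyrone with an alkene. What sits at the two reacting ends of the pyrone? C5 carries the ring oxygen, C4 is bonded to the carbonyl carbon of the ring, and each of them bears one hydrogen. And on the alkene? C8 bears the sulfur of the ethylthio group and one hydrogen, while C2 is a methylene end with two hydrogens. Which bonds are new? Two of them: C4-C2 forms and C5-C8 forms. What changes inside the pyrone ring? C4-C7 drops to a single bond, C9-C5 drops to a single bond, and C7-C9 rises to a double bond. In the alkene, C2-C8 drops to a single bond. What does the product have that the reactants lack? It has a six-membered carbon ring made of C2, C4, C7, C9, C5 and C8, spanned from C5 to C4 by the ring oxygen and the carbonyl carbon. C5 now bears that oxygen and C8, and C4 bears the carbonyl carbon and C2. Barriers from the separated molecules, in electronic energy, in the gas phase, on geometries optimised at B3LYP-D3(BJ)/def2-SVP. 18.1 kcal/mol at B3LYP-D3(BJ)/def2-SVP, 22.9 kcal/mol at ωB97M-V/def2-TZVP: this step's barrier moves by +4.8 kcal/mol between the two. Its class, 180 steps computed alike, has a median of +4.7 kcal/mol for that change, with eight of ten from +3.9 kcal/mol to +6.2 kcal/mol: this step lies inside that span. What carries over to a next step computed alike is the barrier at B3LYP-D3(BJ)/def2-SVP plus the class's median, with an allowance of 1.5 kcal/mol, as an estimate of the barrier at ωB97M-V/def2-TZVP: in the class itself that held for eight of ten or more of the steps. If nothing is added, this step's barrier at B3LYP-D3(BJ)/def2-SVP is 4.8 kcal/mol off the one at ωB97M-V/def2-TZVP; the sum with the median, 22.8 kcal/mol, is 0.1 kcal/mol off, within the allowance. This step does not belong to the 180 steps counted.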